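Take the bonds that have to be made and broken, by their atom labels, and read them off `C/[N:5]=[N+:3](\C)[N-:4]C(=O)C(F)(F)F.C1CC1[CH:1]=[CH2:8]>>C[N:5]1[N:3](C)[N:4](C(=O)C(F)(F)F)[C@H:1](C2CC2)[CH2:8]1`. As drawn, from left to right, this step is a 1,3-dipolar cycloaddition of an azimine to an alkene. Two bonds form: N5-C8 and N4-C1. Does any bond break outright? In the drawing, none does: N5-N3 drops to a single bond, and C8-C1 drops to a single bond.

Now the partners, one at a time. What is the azimine? It is `C/[N:5]=[N+:3](\C)[N-:4]C(=O)C(F)(F)F`, an open chain of three nitrogens, N5, N3 and N4. N5 carries a methyl group and is drawn with a double bond to N3. N3 carries the second methyl group and the formal positive charge. N4 carries the formal negative charge and a trifluoroacetyl group, bonded through its carbonyl carbon. So the chain has a methyl group at one end and an acyl group at the other.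

And the alkene? It is `C1CC1[CH:1]=[CH2:8]`, with its double bond between C1 and C8. C1 carries one hydrogen and a cyclopropyl group, a ring of three carbons. C8 is the terminal carbon, with two hydrogens. Which end of the alkene meets which end of the chain? As drawn, C8 pairs with N5, and C1 pairs with N4.

What is new in `C[N:5]1[N:3](C)[N:4](C(=O)C(F)(F)F)[C@H:1](C2CC2)[CH2:8]1`? You now have a saturated ring of five atoms, N5, N3, N4, C1 and C8, and every ring atom is drawn neutral. Each nitrogen keeps its substituent, the cyclopropyl ring stays whole, and C1, which now bears N4, is drawn as a stereocentre.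

Counted from the separated molecules: electronic energies, gas phase, geometries from B3LYP-D3(BJ)/def2-SVP throughout. This step's barrier is 4.0 kcal/mol at B3LYP-D3(BJ)/def2-SVP and 10.3 kcal/mol at B3LYP-D3(BJ)/def2-TZVP: it moves by +6.3 kcal/mol. Of its class 162 steps are computed alike: for them that move has a median of +6.4 kcal/mol, and eight of ten lie between +4.5 kcal/mol and +7.8 kcal/mol: this step lies inside that span. Add the class's median to a barrier at B3LYP-D3(BJ)/def2-SVP: in eight of ten or more of these steps the sum lay within 1.9 kcal/mol of the barrier at B3LYP-D3(BJ)/def2-TZVP; on a next step of the class allow for as much. For this step too the sum came within the allowance: 10.4 kcal/mol, 0.1 kcal/mol from its barrier at B3LYP-D3(BJ)/def2-TZVP; taken as it is, the barrier at B3LYP-D3(BJ)/def2-SVP misses that at B3LYP-D3(BJ)/def2-TZVP by 6.3 kcal/mol; this step is itself among the 162 steps counted.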